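A diene and an aldehyde can close a ring in four ways here: how do those four paths compare?

Start with what the four paths share. Each begins from the same two molecules, the diene `C/[CH:2]=[CH:8]/[CH:4]=[CH:6]/Cl` and the aldehyde `c1coc([CH:1]=[O:5])n1`. On the diene, C2 carries the methyl group and C6 carries the chlorine. The aldehyde brings C1, which bears the oxazole ring, and O5. In every path two bonds form, one from each end of the diene to one atom of the aldehyde group, and the reacting atoms form a ring of six atoms at the transition state. Path 2 is drawn as `C/[CH:2]=[CH:8]/[CH:4]=[CH:6]/Cl.c1coc([CH:1]=[O:5])n1>>C[C@H:2]1[CH:8]=[CH:4][C@@H:6](Cl)[O:5][C@@H:1]1c1ncco1`. The drawing tells you the rest of the bookkeeping: C8-C4 rises to a double bond, C2-C8 and C4-C6 each drop to a single bond, and C1-O5 drops to a single bond.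

Now the fork. The first choice is which end of the diene takes which atom. In path 2 and path 1, C2-C1 forms and C6-O5 forms, and the chlorine-bearing carbon is then bonded to oxygen. In path 3 and path 4, C6-C1 forms and C2-O5 forms, and the methyl-bearing carbon is bonded to oxygen. Within each pair the bonds are alike and the name tells the paths apart. Path 2 is exo and leads to `C[C@H:2]1[CH:8]=[CH:4][C@@H:6](Cl)[O:5][C@@H:1]1c1ncco1`, while path 1 is endo and leads to `C[C@H:2]1[CH:8]=[CH:4][C@@H:6](Cl)[O:5][C@H:1]1c1ncco1`. Path 3 is endo and leads to `C[C@H:2]1[CH:8]=[CH:4][C@@H:6](Cl)[C@@H:1](c2ncco2)[O:5]1`, while path 4 is exo and leads to `C[C@H:2]1[CH:8]=[CH:4][C@@H:6](Cl)[C@H:1](c2ncco2)[O:5]1`. The two products of a pair differ in their configuration at C1.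

Two questions stand open. How high is each barrier? And what sets the four transition states apart?

Go through the transition states one at a time. By bond order is meant the Wiberg bond order in the IAO basis, by charge the IAO charge, at B3LYP-D3(BJ)/def2-SVP. For path 2, on average the two forming bonds stand at 42% of their change in bond order at the transition state of path 2. There the diene carbon joining C1 shows a charge of -0.12 e on C2, and the one joining O5 shows a charge of 0.00 e on C6.

Turn to the other pairing of atoms. For path 3, on average the two forming bonds stand at 43% of their change in bond order at the transition state of path 3. Looking at its two new bonds one against the other, C6-C1 and C2-O5 are about equally far along at the transition state of path 3. Its diene carbons show a charge of -0.16 e on C6 at the transition state of path 3 and a charge of 0.05 e on C2.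

Path 4 makes those same two bonds under the name exo. Here on average the two forming bonds stand at 41% of their change in bond order at the transition state of path 4. For this structure, C2-O5 and C6-C1 are about equally far along at the transition state of path 4.

Path 1 is the endo partner of path 2. In this case on average the two forming bonds stand at 42% of their change in bond order at the transition state of path 1.

That brings us to the heights. What follows is electronic energy at ωB97M-V/def2-TZVP on geometries from B3LYP-D3(BJ)/def2-SVP in the gas phase, with each barrier counted from the separated molecules, wherever nothing else is named. For the four paths, in rising order of the barrier in electronic energy above the separated molecules at ωB97M-V/def2-TZVP//B3LYP-D3(BJ)/def2-SVP in the gas phase: path 3, 20.6 kcal/mol, and path 4, 21.5 kcal/mol, and path 1, 21.6 kcal/mol, about the same; path 2, 22.9 kcal/mol. Path 3 and path 4 form one pair, and the barrier in electronic energy above the separated molecules at ωB97M-V/def2-TZVP//B3LYP-D3(BJ)/def2-SVP in the gas phase of path 3 and that of path 4 lie 0.9 kcal/mol apart, which counts as about the same. As a verdict on that pair, path 3 and path 4 lie too close to name a winner. Across the two pairings of atoms, the barrier in electronic energy above the separated molecules at ωB97M-V/def2-TZVP//B3LYP-D3(BJ)/def2-SVP in the gas phase of path 3 lies 2.3 kcal/mol below that of path 2.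

How evenly do the two new bonds grow in each structure? Set side by side, in rising order of the synchronicity at the transition state: path 1, 0.87; path 2, 0.94, and path 4, 0.95, and path 3, 0.97, about the same. And where does each transition state stand along its path? Here the transition state is central in all four paths.

What of the products? For the four rings, in rising order of the reaction energy in electronic energy between the separate, relaxed molecules of the two sides at ωB97M-V/def2-TZVP//B3LYP-D3(BJ)/def2-SVP in the gas phase: path 2, -31.8 kcal/mol; path 1, -29.0 kcal/mol, and path 4, -28.8 kcal/mol, about the same; path 3, -27.7 kcal/mol.

Beside these stand two other barriers for the pair of path 3 and path 4. Path 3 has a barrier of 15.8 kcal/mol in electronic energy above the separated molecules at B3LYP-D3(BJ)/def2-SVP in the gas phase on path 3. Path 4 has a barrier of 16.0 kcal/mol in electronic energy above the separated molecules at B3LYP-D3(BJ)/def2-SVP in the gas phase on path 4.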